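Notes to self on the amine-to-ylide hydrogen shift, one pair. Start from the drawings. In `C[N:1](C)[CH2:7]C#N>>C[NH+:1](C)[CH-:7]C#N` the hydrogen H7 leaves C7 and ends on N1. C7 carries the cyano group, and N1 is its direct neighbour. N1-H7 forms and C7-H7 breaks, in the same step. The product is drawn with a positive formal charge on N1 and a negative one on C7.

The one change sits on N1 itself, an atom that gains a bond. The methyl member `C[N:1](C)[CH2:7]C#N` has two methyl groups on N1. The hydrogen member `CNCC#N` has one methyl group and one hydrogen there. The carbon side, cyano group included, is drawn the same in both.

What would one say from the structures alone? The forecaster reasoned that the carbon side could not tell the two apart, so the difference should come from the nitrogen. It argued that a nitrogen with an added alkyl group would carry the developing positive charge better in a gas-phase setting. The forecaster expected the product of the methyl member to be the more stable one, and it thought that the transition state would inherit part of that advantage. It judged that getting H7 onto the more substituted nitrogen might cost a little, but that the electronic help would outweigh this. The methyl member was expected to have the lower barrier.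

For the energies, the level is ωB97M-V/def2-TZVP//B3LYP-D3(BJ)/def2-SVP in the gas phase and the energies are given in electronic energy, unless something else is named; a barrier is counted from the minimum at the reactant end of the path. On the order of the two members: the blind forecast that the methyl member would have the lower barrier holds: the barrier in electronic energy above the minimum at the reactant end of the path at ωB97M-V/def2-TZVP//B3LYP-D3(BJ)/def2-SVP in the gas phase for the methyl member, 66.8 kcal/mol, is lower than that for the hydrogen member, 70.3 kcal/mol. From one member to the other, the barrier in electronic energy above the minimum at the reactant end of the path at ωB97M-V/def2-TZVP//B3LYP-D3(BJ)/def2-SVP in the gas phase of the methyl member lies 3.5 kcal/mol below that of the hydrogen member. The blind forecast of 3.0 kcal/mol for the gap by which the methyl member would lie below the other, both barriers taken in electronic energy above the minimum at the reactant end of the path at ωB97M-V/def2-TZVP//B3LYP-D3(BJ)/def2-SVP in the gas phase, came out 0.5 kcal/mol too small, which counts as a hit.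

Now the two transition states side by side. Convention for what comes next: the bond orders are of Wiberg's kind, in the IAO basis and the charges are IAO charges, at B3LYP-D3(BJ)/def2-SVP. As for the place of the saddle point on the path, the transition state is central in both members. Going through the reacting atoms and both changing bonds, the two members are about the same in the mean share of their change in bond order that the two forming and breaking bonds have made, the charge on C7, the charge on H7 and the synchronicity, all at the transition state. The atom that carries the changed group is N1, and there the charge on N1 at the transition state of the hydrogen member, -0.31 e, is more negative than that at the transition state of the methyl member, -0.16 e.

Where does the step end? In the calculation, the reaction energy in electronic energy between the minima at the two ends of the path at ωB97M-V/def2-TZVP//B3LYP-D3(BJ)/def2-SVP in the gas phase for the methyl member, 39.8 kcal/mol, is lower than that for the hydrogen member, 43.2 kcal/mol.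

Last, a look at the barriers at the level of the geometries, to keep for later. The methyl member has a barrier of 65.0 kcal/mol in electronic energy above the minimum at the reactant end of the path at B3LYP-D3(BJ)/def2-SVP in the gas phase for the methyl member. The hydrogen member has a barrier of 68.4 kcal/mol in electronic energy above the minimum at the reactant end of the path at B3LYP-D3(BJ)/def2-SVP in the gas phase for the hydrogen member.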